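In `C[CH:8](O)[OH:4]` the carbon C8 carries a methyl group, one hydroxyl group that stays untouched in this step, the hydrogen H8 and a second hydroxyl group made up of O4 and H4. In `C[CH:7]=[O:9]` the carbon C7 carries a methyl group and one hydrogen and is double-bonded to O9. The products `C[C:8](=[O:4])O` and `C[CH2:7][OH:9]` show what has to happen between these two molecules: H8 passes from C8 to C7, and H4 passes from O4 to O9. Two bonds form, C7-H8 and H4-O9, and two break, C8-H8 and O4-H4. C8-O4 rises to a double bond, and C7-O9 drops to a single bond. At the saddle point the reacting atoms C8, H8, C7, O9, H4 and O4 form a ring of six atoms. This saddle point and the minima on both sides were optimised at B3LYP-D3(BJ)/def2-SVP; every other level here is a single point on those geometries. How high is the barrier of this step? How far does that number differ from level to level? And what does each level give for the reaction energy?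

The geometry's own level comes first: unless something else is named, an energy here is an electronic energy at B3LYP-D3(BJ)/def2-SVP in the gas phase, and a barrier is counted from the separated molecules. The step then has a barrier of 14.9 kcal/mol in electronic energy above the separated molecules at B3LYP-D3(BJ)/def2-SVP in the gas phase. With the dispersion term left out, the calculation yields a barrier of 19.1 kcal/mol in electronic energy above the separated molecules at B3LYP/def2-SVP//B3LYP-D3(BJ)/def2-SVP in the gas phase. A change of both functional and basis set brings a barrier of 22.9 kcal/mol in electronic energy above the separated molecules at M06-2X/def2-TZVP//B3LYP-D3(BJ)/def2-SVP in the gas phase. One further functional, on that same basis set, brings a barrier of 23.9 kcal/mol in electronic energy above the separated molecules at ωB97M-V/def2-TZVP//B3LYP-D3(BJ)/def2-SVP in the gas phase.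

Now the two sides of the reaction, taken in the same order. From `CC(O)O` and `CC=O` to `CC(=O)O` and `CCO`, the geometry's own level has a reaction energy in electronic energy between the separate, relaxed molecules of the two sides at B3LYP-D3(BJ)/def2-SVP in the gas phase that comes to -16.7 kcal/mol. Next stands a reaction energy in electronic energy between the separate, relaxed molecules of the two sides at B3LYP/def2-SVP//B3LYP-D3(BJ)/def2-SVP in the gas phase that comes to -16.9 kcal/mol. The third entry in the series is a reaction energy in electronic energy between the separate, relaxed molecules of the two sides at M06-2X/def2-TZVP//B3LYP-D3(BJ)/def2-SVP in the gas phase that comes to -15.9 kcal/mol. The series closes with a reaction energy in electronic energy between the separate, relaxed molecules of the two sides at ωB97M-V/def2-TZVP//B3LYP-D3(BJ)/def2-SVP in the gas phase that comes to -16.1 kcal/mol.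

What does the dispersion term do to the barrier of this step? At B3LYP-D3(BJ)/def2-SVP, in electronic energy, the D3(BJ) dispersion term lowers the barrier, counted from the separated molecules, by 4.2 kcal/mol. And how far do the other two levels stand from the geometry's own level? In electronic energy in the gas phase, the change from B3LYP-D3(BJ)/def2-SVP to M06-2X/def2-TZVP//B3LYP-D3(BJ)/def2-SVP raises the barrier, counted from the separated molecules, by 8.0 kcal/mol. For the remaining level, in electronic energy in the gas phase, the change from B3LYP-D3(BJ)/def2-SVP to ωB97M-V/def2-TZVP//B3LYP-D3(BJ)/def2-SVP raises the barrier, counted from the separated molecules, by 9.0 kcal/mol.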